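How high is the barrier for turning this ester into a three-membered ring, and how much does that figure depend on the kind of calculation?

Start with what sits at the reacting atoms in the reaction as drawn: `CO[C:2](C[CH3:1])=[O:8]>>CO[C:2]1([OH:8])C[CH2:1]1`. C2 is the carbonyl carbon of an ester group. It bears a methoxy group, a double bond to O8, and a methylene carbon. C1 is the end carbon of the chain, a methyl carbon attached to that methylene carbon, and H1 is one of its three hydrogens. A class means here the same pattern of bonds that form, break or change their order, between the same elements; its members are steps of two public data sets, computed anew.

The reactant, `[CH3:1]C[C:2](=[O:8])OC`, is methyl propanoate. Four atoms take part in the step: C1, C2, O8 and H1. In the reactant, C1 and C2 have no bond between them, because the methylene carbon stands between them, and O8 carries no hydrogen. Two bonds form and one breaks. The C1-H1 bond breaks, H1 passes to O8, and the O8-H1 bond forms. C1 keeps its other two hydrogens and forms the new C1-C2 bond. The C2-O8 bond drops to a single bond. At the saddle point, the reacting atoms form a ring of four atoms. The methoxy group and the methylene carbon take no part in these bond changes.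

The product, `CO[C:2]1([OH:8])C[CH2:1]1`, is a cyclopropanol: its new three-membered ring consists of C1, C2 and the methylene carbon, and C2 now bears a hydroxyl group, made up of O8 and the former H1, beside the methoxy group.

The geometries come from B3LYP-D3(BJ)/def2-SVP; the barriers, electronic energies in the gas phase, count from the minimum at the reactant end of the path. Between B3LYP/def2-SVP and B3LYP-D3(BJ)/def2-SVP this step's barrier moves by -0.4 kcal/mol: from 91.7 kcal/mol to 91.3 kcal/mol. The 95 steps of its class computed alike show -0.5 kcal/mol in the median for that change, eight of ten between -1.4 kcal/mol and 0.0 kcal/mol: this step lies inside that span. A small median move, -0.5 kcal/mol: what counts on a next step of this class computed alike is the allowance, 0.9 kcal/mol around the barrier at B3LYP/def2-SVP with the median added: it held in eight of ten or more of these steps. This step's own sum, 91.2 kcal/mol, misses its barrier at B3LYP-D3(BJ)/def2-SVP by 0.1 kcal/mol: within the allowance; without the median added the miss is 0.4 kcal/mol; this step is one of the 95 steps counted.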